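How high is the pass between the two sides of this step, `CS[C:5](=[S:4])[O:8][c:6]1cccc(C(C)C)c1>>CS[C:5]([S:4][c:6]1cccc(C(C)C)c1)=[O:8]`?

As drawn, from left to right, this step is a 1,3 shift of an aryl group from oxygen to sulfur in O-aryl thiono compounds.

What do the drawn structures hold? On the left, C5 carries a methylthio group, a double bond to S4 and a single bond to O8, and O8 links C5 to the ring carbon C6. The ring also bears an isopropyl group, meta to C6. On the right, the ring is attached to S4, and O8 is the doubly bonded atom on C5.

Which bonds have to change? C6-S4 forms and C6-O8 breaks. O8-C5 rises to a double bond, and C5-S4 drops to a single bond. The methylthio group stays on C5 throughout, and the isopropyl group stays on the ring.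

How long are the two bonds at the ring carbon when the system crosses the saddle point? The optimised structure has lengths of 2.33 Å for C6-S4 and 1.88 Å for C6-O8 at the transition state. For scale, the ends of the path offer a C6-O8 distance of 1.40 Å at the reactant end of the path and a C6-S4 distance of 1.79 Å at the product end of the path.

How is the motion across the saddle shared between these two bonds? The mode that crosses it carries a single imaginary frequency of 559i cm-1. C6-O8 makes up 73% of the stretching of the two forming and breaking bonds in the imaginary mode, and C6-S4 makes up 27% of the stretching of the two forming and breaking bonds in the imaginary mode.

How far has each bond come? The charges are IAO charges and the bond orders are of Wiberg's kind, in the IAO basis, at B3LYP-D3(BJ)/def2-SVP. The bonds at the ring carbon are C6-S4 with a bond order of 0.51 at the transition state and C6-O8 with a bond order of 0.41. The bonds at C5 are O8-C5 with a bond order of 1.43 and C5-S4 with a bond order of 1.33. C6-S4 has covered 50% of the way to its product bond order, and C6-O8 has covered 56% of the way to its product bond order.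

Where between the two ends does this structure lie? The two forming and breaking bonds have made 53% of their change in bond order on average, with a synchronicity of 0.94 at the transition state. This is a central transition state, and along the path the bonds change in one stage.

What happens to the charge on the two heteroatoms as the ring crosses between them? The calculation starts from O8 with a charge of -0.29 e at the reactant end of the path and S4 with a charge of -0.16 e. At the saddle point it places O8 with a charge of -0.38 e at the transition state and S4 with a charge of -0.06 e. And the ring carbon in transit? Its two values are C6 with a charge of 0.20 e at the reactant end of the path and C6 with a charge of 0.17 e at the transition state.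

Now the height of the pass. Here the level is ωB97M-V/def2-TZVP//B3LYP-D3(BJ)/def2-SVP in the gas phase, energies are told in electronic energy and a barrier is measured from the reactant at its lowest located minimum, save where something else is named. The calculation gives a 41.9 kcal/mol barrier above the reactant at its lowest located minimum, in electronic energy at ωB97M-V/def2-TZVP//B3LYP-D3(BJ)/def2-SVP in the gas phase.

Where does the step end? The far side comes with a reaction energy that comes to -14.4 kcal/mol between the reactant and the product, each at its lowest located minimum, in electronic energy at ωB97M-V/def2-TZVP//B3LYP-D3(BJ)/def2-SVP in the gas phase.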